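`C=[C:4]=[C:6](C)[N:8]=[N+:9]=[N-:2]`

Five atoms carry all the change here: C4, C6, N8, N9 and N2, and at the saddle point the reacting atoms form a ring of five atoms. The starting material is `C=[C:4]=[C:6](C)[N:8]=[N+:9]=[N-:2]`, an azide hanging on C6 of an allene chain, with a methyl group on the same carbon. C4 is the central allene carbon, and N2 is the outer nitrogen of the azide. The product is `C=[C:4]1[N:2]=[N:9][N:8]=[C:6]1C`.

Reading the two drawings side by side, the job is plain. C4-N2 forms, and that is the only new bond. C6-C4 drops to a single bond. C6-N8 rises to a double bond, and N8-N9 drops to a single bond. The methylene end on C4 stays outside the ring and keeps its double bond, and the methyl group on C6 is a bystander. Nothing leaves the molecule and nothing joins it; the chain simply bites its own tail.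

The saddle point and the minima on both sides of it were optimised at B3LYP-D3(BJ)/def2-SVP, and the other levels were then applied to those same structures. As someone who reads such barriers to plan work, I have three questions. How high is the climb to ring closure? How much does that height move when the dispersion term is taken out? And how much does it move when this level is traded for ωB97M-V/def2-TZVP?

A convention is needed before any number: energies are given in electronic energy at B3LYP-D3(BJ)/def2-SVP in the gas phase, unless something else is named, and a barrier is counted from the minimum at the reactant end of the path.

The shifts come ahead of the barriers. For the dispersion term, the calculation finds that at B3LYP-D3(BJ)/def2-SVP, in electronic energy, the D3(BJ) dispersion term moves the barrier, counted from the minimum at the reactant end of the path, by 1.0 kcal/mol, which counts as about the same. For the second change of level, going from B3LYP-D3(BJ)/def2-SVP to ωB97M-V/def2-TZVP//B3LYP-D3(BJ)/def2-SVP, in electronic energy in the gas phase, moves the barrier, counted from the minimum at the reactant end of the path, by 0.1 kcal/mol, which counts as about the same.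

Now the heights of the ring closure themselves: on the geometries optimised at B3LYP-D3(BJ)/def2-SVP, the saddle point's and those of the minima on both sides, the barrier in electronic energy above the minimum at the reactant end of the path in the gas phase comes to 27.4 kcal/mol at B3LYP-D3(BJ)/def2-SVP, 28.3 kcal/mol at B3LYP/def2-SVP and 27.2 kcal/mol at ωB97M-V/def2-TZVP.

What remains is where the ring ends up in energy against the open azide. The geometry's own level yields a reaction energy in electronic energy between the minima at the two ends of the path at B3LYP-D3(BJ)/def2-SVP in the gas phase that comes to -19.2 kcal/mol. Leaving out the dispersion term, the computed result is a reaction energy in electronic energy between the minima at the two ends of the path at B3LYP/def2-SVP//B3LYP-D3(BJ)/def2-SVP in the gas phase that comes to -18.2 kcal/mol. The third level returns a reaction energy in electronic energy between the minima at the two ends of the path at ωB97M-V/def2-TZVP//B3LYP-D3(BJ)/def2-SVP in the gas phase that comes to -27.0 kcal/mol.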